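`FC(F)[CH2:3][OH:5].C/[CH:9]=[N:1]/C`

The alcohol carries a difluoromethyl group next to its carbinol carbon C3, and the imine carries a methyl group at each end of its double bond: `FC(F)[CH2:3][OH:5].C/[CH:9]=[N:1]/C>>FC(F)[CH:3]=[O:5].C[CH2:9][NH:1]C`. As drawn, from left to right, this step is an uncatalysed transfer of two hydrogens from an alcohol to an imine. The alcohol `[OH:5][CH2:3]C(F)F` has two hydrogens on C3, one of them named H3, and beside them the hydroxyl group made up of O5 and H5. Its two fluorines stand on the neighbouring carbon, and neither of them takes part in a bond that changes. The imine `C/[CH:9]=[N:1]/C` has a double bond between C9 and N1. C9 bears one hydrogen and a methyl group; N1 bears a methyl group and has no hydrogen. The six reacting atoms are C3, O5, H3 and H5 of the alcohol and C9 and N1 of the imine. Each of the two hydrogens passes from the alcohol to the imine, the carbon-bound one to carbon and the oxygen-bound one to nitrogen. H3-C3 breaks and H3-C9 forms. O5-H5 breaks and H5-N1 forms. C3-O5 rises to a double bond, and C9-N1 drops to a single bond. No carbon-carbon bond and no carbon-fluorine bond changes, and no new bond joins a heavy atom of the alcohol to a heavy atom of the imine. New in the aldehyde `[O:5]=[CH:3]C(F)F` is the carbonyl group: C3 now bears one hydrogen, the difluoromethyl group and a double bond to O5. New in the secondary amine `C[CH2:9][NH:1]C` are the bonds to the two transferred hydrogens: C9 is now a methylene carbon between the methyl group and N1, and N1 bears the former H5 and its two carbons. Counted from the separated molecules: electronic energies, gas phase, geometries from B3LYP-D3(BJ)/def2-SVP throughout. -6.1 kcal/mol: by so much this step's barrier moves from B3LYP/def2-SVP, 23.2 kcal/mol, to B3LYP-D3(BJ)/def2-SVP, 17.1 kcal/mol. In its class, 76 steps computed alike, the same change comes to -6.5 kcal/mol in the median and to between -7.9 kcal/mol and -5.5 kcal/mol in eight of ten: this step lies inside that span. For a next step of this class computed alike: add the class's median to the barrier at B3LYP/def2-SVP and allow for 1.4 kcal/mol: in eight of ten or more of these steps the sum lay that near the barrier at B3LYP-D3(BJ)/def2-SVP. For this step too the sum came within the allowance: 16.7 kcal/mol, 0.4 kcal/mol from its barrier at B3LYP-D3(BJ)/def2-SVP; without the median added the miss is 6.1 kcal/mol; this step is itself among the 76 steps counted. B3LYP-D3(BJ)/def2-SVP puts this step's barrier too low: on the same geometries ωB97M-V/def2-TZVP gives 28.2 kcal/mol.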